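Take the step as drawn, and start with what sits at the reacting atoms: `O=[C:7]([CH:2]=[N+:1]=[N-:8])[CH2:4]Cc1ccccc1>>[N:8]#[N:1].O=[C:7]=[CH:2][CH2:4]Cc1ccccc1`. As drawn, from left to right, this step is a Wolff rearrangement. What do you see on the left? One molecule, a diazo ketone. C7 is the carbonyl carbon, doubly bonded to its oxygen, and it carries two carbon neighbours. One is C2, a carbon with one hydrogen and the diazo group, bonded to N1 by a double bond; N1 bears the positive formal charge and the end nitrogen N8 the negative one. The other neighbour is C4, a methylene carbon, joined through a second methylene to a phenyl ring. And on the right? Two molecules. One is dinitrogen, with N1 and N8 joined by a triple bond and carrying no formal charge. The other is a ketene, with the oxygen, C7 and C2 in a row, joined by two double bonds, and C2 bearing its hydrogen and the chain that ends in the phenyl ring. Which bonds change? C2-N1 breaks. C4-C7 breaks too, and C4-C2 forms: C4 passes from C7 to C2, taking its chain with it. C7-C2 rises to a double bond. One set of geometries, optimised at B3LYP-D3(BJ)/def2-SVP, serves both levels; all energies are electronic energies in the gas phase; each reaction energy is taken between the separate, relaxed molecules of the two sides. From M06-2X/def2-TZVP to ωB97M-V/def2-TZVP this step's reaction energy goes from -31.0 kcal/mol to -32.1 kcal/mol; the shift is -1.1 kcal/mol. Within the class, over 110 counted steps, the shift has its median at -1.4 kcal/mol; -1.6 kcal/mol to -1.2 kcal/mol holds eight of ten; this step is among those counted and lies over that span. Given a further step of the class, the class's rule gives that step's reaction energy at ωB97M-V/def2-TZVP as the one at M06-2X/def2-TZVP less 1.4 kcal/mol, give or take 0.2 kcal/mol, that span's farthest reach from its median; it is the shift's spread that the margin measures: how near either level comes to the true value is another matter. This step by the rule: -31.0 kcal/mol less 1.4 kcal/mol comes to -32.4 kcal/mol, against -32.1 kcal/mol at ωB97M-V/def2-TZVP; the two values lie 0.3 kcal/mol apart, outside the margin.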